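As drawn in `C[S:3]c1cc(F)cc(F)c1.C[C:2](=[O:6])[O:9][OH:1]>>C[S@:3](c1cc(F)cc(F)c1)=[O:1].C[C:2]([OH:6])=[O:9]`, the sulfur S3 of the sulfide carries two groups, a methyl group and a phenyl ring, and bears no oxygen. As drawn, from left to right, this step is an oxidation of a sulfide or thiophene at sulfur by a peracid. The ring of `C[S:3]c1cc(F)cc(F)c1` has fluorine on both positions meta to S3, and the two ring carbons adjacent to the one bonded to S3 each carry hydrogen. In the peracid `C[C:2](=[O:6])[O:9][OH:1]`, C2 carries a methyl group, a double bond to O6 and a single bond to O9. O9 is joined to O1, and O1 carries H1, which makes O1 the terminal oxygen of the peroxide link, bonded to O9 and H1 and to nothing else.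

Two bonds form in this step, two break, and two others change their order. S3-O1 forms, joining the sulfur to that terminal oxygen. O1-O9 breaks, so O1 parts from the rest of the peracid. O1-H1 breaks as well, and H1-O6 forms, which places the hydrogen on the oxygen that had the double bond to C2. At that carbon, C2-O6 drops to a single bond and O9-C2 rises to a double bond, so the two oxygens on C2 exchange their roles. The sulfur product `C[S@@:3](=[O:1])c1cc(F)cc(F)c1` keeps the methyl group and the ring on S3, now bears O1 as well, and is drawn with a defined configuration at S3; the acid `CC(=O)O` is the other product. The ring bonds, the carbon-fluorine bonds and both methyl groups stand outside the list of bonds that change.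

Geometries from B3LYP-D3(BJ)/def2-SVP; on them electronic energies in the gas phase, barriers from the separated molecules. At B3LYP-D3(BJ)/def2-SVP this step's barrier is 7.6 kcal/mol, at B3LYP-D3(BJ)/def2-TZVP 7.7 kcal/mol: a move by +0.1 kcal/mol. For that change the class's median is +0.6 kcal/mol over 68 steps computed alike; eight of ten lie between -0.5 kcal/mol and +2.1 kcal/mol; this step lies inside that span. The barrier at B3LYP-D3(BJ)/def2-SVP with the class's median added came within 1.5 kcal/mol of the barrier at B3LYP-D3(BJ)/def2-TZVP in eight of ten or more of these steps: allow for as much on a next step of the class. For this step too the sum came within the allowance: 8.2 kcal/mol, 0.5 kcal/mol from its barrier at B3LYP-D3(BJ)/def2-TZVP; without the median added the miss is 0.1 kcal/mol; this step is one of the 68 steps counted.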